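Bonds to make and break in `c1cc([C@@H:3]2[CH:4]=[CH:10][CH2:9][CH:8]=[CH:11]2)ccn1>>c1cc(-[c:3]2[cH:4][cH:10][cH:9][cH:8][cH:11]2)ccn1.[H][H]`: H3-H9 forms, H3-C3 breaks, C9-H9 breaks. As drawn, from left to right, this step is a loss of dihydrogen from a cyclohexa-1,4-diene to an arene. The left side is one molecule, `[CH:10]1=[CH:4][CH:3](c2ccncc2)[CH:11]=[CH:8][CH2:9]1`: a six-membered carbon ring joined through C3 to a pyridine ring, at the pyridine position opposite its nitrogen. The two ring carbons that give up hydrogen, C3 and C9, are both saturated as drawn, and two ring atoms lie between them each way round the ring. C3 carries H3 and the pyridine ring. C9 is a methylene carbon, carrying H9 and one further hydrogen. The carbon ring's two double bonds are C4-C10 and C8-C11. The right side is two molecules. One is `[cH:9]1[cH:10][cH:4][c:3](-c2ccncc2)[cH:11][cH:8]1`, a phenylpyridine with the phenyl ring at the position opposite the nitrogen. The other is `[H][H]`, dihydrogen, built from H3 and H9, one hydrogen from each of the two saturated carbons. On the product side C3 carries no hydrogen and C9 carries one. C3-C4, C3-C11, C10-C9 and C9-C8 are drawn single in the reactant, and each gains double-bond character. C4-C10 and C8-C11 drop from drawn double bonds to ring bonds of the arene. The class is one in which one molecule becomes two; geometries, harmonic frequencies and energies are all computed at B3LYP-D3(BJ)/def2-SVP in the gas phase; both reaction energies are differences between the separate, relaxed molecules of the two sides, product side less reactant side; each species counts as an ideal gas at 1 atm, 298.15 K. This step has an electronic reaction energy of -5.2 kcal/mol; in free energy it stands at -18.1 kcal/mol: a correction of -12.9 kcal/mol. -7.2 kcal/mol is the entropy term by itself: splitting one molecule into two trades vibration for translation and rotation; the rest of the correction, -5.7 kcal/mol, is zero-point energy and thermal enthalpy. Class aside, over 8,144 computed steps in which one molecule becomes two, none larger than 24 non-hydrogen atoms, around a median of -15.1 kcal/mol, four in five of the corrections lie from -17.1 kcal/mol to -13.3 kcal/mol; a step of an unknown class can go by this: take 15.1 kcal/mol off its electronic reaction energy, give or take 2.0 kcal/mol. That margin comes from the steps counted, most of which lose a small molecule, and does not hold for every class: many steps that split a molecule take off about 18 kcal/mol. The 117 steps counted for this class have their median correction at -13.8 kcal/mol, and four in five of the corrections lie between -15.3 kcal/mol and -13.3 kcal/mol; this step's own correction lies over that range. The class's rule gives a further step's reaction energy in free energy as its electronic reaction energy less 13.8 kcal/mol, give or take 1.5 kcal/mol (how far that range reaches from its median); the margins told here describe the correction's spread, not the reaction energy's accuracy. Worked on this step, the rule by the count of molecules gives -20.3 kcal/mol; computed: -18.1 kcal/mol; 2.2 kcal/mol apart, outside the count's margin of 2.0 kcal/mol. Worked with the class's median, -5.2 kcal/mol less 13.8 kcal/mol comes to -19.0 kcal/mol, 0.9 kcal/mol from the computed -18.1 kcal/mol, inside the class's margin of 1.5 kcal/mol; on this step the class's rule is the closer of the two; a step beyond the end of the class's range that lies nearer the median can still lie inside the class's margin, which is that range's longer side.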